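`[Pd+:2]<-1([C@H:6]([CH2:4]c2cc(c(s2)Cl)/C(CSc2ccccc2-c2ccccc2)=N/O)C(OC)=O)<-[P:1](C)(C)CC[P:5]1(C)C>>[PdH+:2]<-1<-2(<-[CH:4](=[CH:6]1C(=O)OC)c1sc(Cl)c(c1)/C(=N/O)CSc1ccccc1-c1ccccc1)<-[P:5](C)(C)CC[P:1]2(C)C` At the far end of this structure lies a biphenyl unit, and its nearer ring carries a sulfur beside the bond between the rings. That sulfur leads through a methylene to the carbon of an oxime, which sits on a thiophene ring. A chlorine stands on the ring carbon beside it, and the ring sulfur lies between that carbon and the one bearing C4. C4 is a methylene holding H4, and it is bonded to C6, which carries a methyl ester and is bonded to Pd2. In the starting complex Pd2 holds bis(dimethylphosphino)ethane. At the start H4 and C4 are held by Pd2 in an agostic contact, which the drawing omits. What happens here is a beta-hydride elimination at cationic palladium. As drawn, Pd2-H4 forms, and C4-H4 breaks; C4 joins Pd2 as part of the bound alkene. Behind both energies and geometries stands the neural network potential OrbMol v2.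

The blind forecast had the structures, the kind of step and a remark on the starting form, and no number. The forecaster read the start as a tight agostic cation, with the C4-H4 bond already leaning into the vacant site on Pd2, and judged the step to be mainly a short slide of H4 onto the metal while C6 slipped from a sigma bond to one end of a side-on alkene, with no ligand leaving and the chelate keeping its rigid bite. The electron-rich phosphines, it reasoned, made the metal a good donor into the breaking bond and favoured a real hydride. The ester made C6 a stabilised, weakly held alkyl, the thienyl group supported the partial positive charge developing at C4, and the new alkene would be conjugated with both, all of which pointed to a lower saddle point. Against this it set the stabilisation that the cationic metal gave the agostic start and the cost of placing the hydride opposite a strong phosphorus donor, while it gave the remote oxime and thioether arm little weight. It settled on a low barrier and a fairly late saddle point in metal-hydrogen terms, with Pd2-H4 already near its final length and C4-H4 stretched well beyond the agostic length yet still in contact.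

OrbMol v2 imitates ωB97M-V/def2-TZVPD; a small network trained at this level on similar steps corrected the electronic energies. The complex holds a single positive charge overall, and no counterion was included. Numbers mean gas-phase electronic energy, counted from the starting form. The path begins with a climb of 5.7 kcal/mol to the saddle point. A single starting conformer stands behind the barrier. The guess for the barrier, 5.0 kcal/mol, lay 0.7 kcal/mol too low. End minus start comes to 0.8 kcal/mol, and the two count as level. Zero-point energy is missing from the electronic energies, while a hydrogen moves in this step.

C4-H4 moves from 1.18 Å before the step to 1.71 Å at the saddle point, and the forecast of 1.48 Å for C4-H4 in the transition state ended up 0.23 Å too short. Pd2-H4 moves from 1.59 Å at the saddle point to 1.58 Å after the step, and for Pd2-H4 in the transition state the forecast was 1.62 Å, 0.03 Å too long. Before the step Pd2-C4 is 2.32 Å, at the transition state 2.26 Å, and Pd2-C6 is 2.05 Å before the step, 2.17 Å at the saddle point and 2.28 Å after the step. C6-C4 passes from 1.50 Å through 1.41 Å at the saddle to 1.37 Å. Pd2-P5 goes from 2.25 Å through 2.33 Å at the transition state to 2.36 Å, while Pd2-P1 goes from 2.33 Å through 2.27 Å at the transition state to 2.23 Å. The angle P1-Pd2-H4 moves from 89° in the transition structure to 79° after the step. At the start C6 stands across Pd2 from P1, at the end the former H4 from P5; rearranged forms were not computed. The bound alkene ends with its two groups on opposite sides of the double bond. This is a single step of the cycle, from a complex taken as formed.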